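`CCC(C)(C)[C:6]#[CH:2].Cl[B:3](Cl)[Cl:4]`

C2-B3, C6-Cl4 and B3-Cl4 are the bonds that have to be made and broken in `CCC(C)(C)[C:6]#[CH:2].Cl[B:3](Cl)[Cl:4]>>CCC(C)(C)/[C:6](=[CH:2]/[B:3](Cl)Cl)[Cl:4]`. The step drawn here, read from left to right, is a haloboration of an alkyne, boron and the halogen adding to one side over four centres. Two molecules stand on the left side. One is `[CH:2]#[C:6]C(C)(C)CC`, a terminal alkyne. Its end carbon, C2, bears a hydrogen, and its inner alkyne carbon, C6, bears a quaternary carbon with two methyl groups and an ethyl group. The other is `Cl[B:3](Cl)[Cl:4]`, boron trichloride, in which Cl4 is one of the three chlorines on B3. A single molecule stands on the right side: `CCC(C)(C)/[C:6]([Cl:4])=[CH:2]/[B:3](Cl)Cl`, an alkenyl dichloroborane. C2-B3 is a new bond, and it joins the boron to the end carbon of the alkyne. C6-Cl4 is also a new bond, and it places the chlorine on the carbon with the quaternary substituent. B3-Cl4 breaks. The chlorine labelled Cl4 has therefore passed from boron to carbon. C2-C6 is a triple bond in the alkyne and is drawn as a double bond in the product. Across that double bond, B3 and Cl4 are drawn cis to each other, and the quaternary carbon is drawn trans to B3. B3 is bonded to three atoms on each side: three chlorines on the left, and two chlorines and C2 on the right. No atom on either side carries a formal charge. Both reaction energies are taken between the separate, relaxed molecules of the two sides, the reactant side's energy being taken off the product side's; in this class two molecules become one; the geometries, the harmonic frequencies and the energies all come from one level, B3LYP-D3(BJ)/def2-SVP in the gas phase; each species counts as an ideal gas at 1 atm, 298.15 K. For this step the calculation gives a reaction energy of -23.4 kcal/mol in electronic energy and of -9.2 kcal/mol in free energy: its correction is +14.2 kcal/mol. By itself the entropy term is +11.7 kcal/mol: of two molecules' translation and rotation only one molecule's is left in the product; the rest of the correction, +2.5 kcal/mol, is zero-point energy and thermal enthalpy. For the 22,021 computed steps of whatever class in which two molecules become one, the largest with 28 non-hydrogen atoms, the median correction is +18.1 kcal/mol, four in five from +16.1 kcal/mol to +19.7 kcal/mol; for a step whose class is not counted, that gives: electronic reaction energy plus 18.1 kcal/mol, margin 2.0 kcal/mol. The margin is too narrow for some kinds of joining, though, whose correction is only about 15 kcal/mol. Among 62 counted steps of this class the median correction is +13.7 kcal/mol; +12.6 kcal/mol to +14.6 kcal/mol holds four in five; this step lies inside that range. The reaction energy in free energy of a further step of this class is estimated by its electronic reaction energy plus 13.7 kcal/mol, the margin being 1.1 kcal/mol, that range's farthest reach from its median; both margins are on the correction between the two kinds of energy, neither on the level's own error. For this step the count of molecules alone leads to -5.3 kcal/mol, the calculation to -9.2 kcal/mol: a gap of 3.9 kcal/mol, outside the count's margin of 2.0 kcal/mol. By the class's median, -23.4 kcal/mol plus 13.7 kcal/mol, the estimate for this step is -9.7 kcal/mol: a gap of 0.5 kcal/mol to the computed -9.2 kcal/mol, inside the class's margin of 1.1 kcal/mol; the nearer estimate is the class's.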